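The ethyl member: `CCO[C:4](=[O:5])[N:1](C)[Si:6](C)(C)C>>CCO/[C:4]([O:5][Si:6](C)(C)C)=[N:1]\C`. The cyanomethyl member: `C[N:1]([C:4](OCC#N)=[O:5])[Si:6](C)(C)C>>C/[N:1]=[C:4](\OCC#N)[O:5][Si:6](C)(C)C`. As drawn, from left to right, either reaction is a 1,3-shift of a silyl group from nitrogen to oxygen.

One thing separates the two starting materials: where the ethyl member has a methyl at the end of its side chain, the cyanomethyl member has a cyano group. Either molecule is a carbamate. C4 is the carbonyl carbon, double-bonded to O5 and single-bonded to N1 and to a second, unlabelled oxygen. N1 carries a methyl group and the trimethylsilyl group, whose silicon is Si6. The unlabelled oxygen carries the ethyl or the cyanomethyl group. In both reactions, Si6-O5 forms and Si6-N1 breaks. In the same step, N1-C4 rises to a double bond and C4-O5 drops to a single bond. The changed group is separated from N1 and from O5 by two atoms: its methylene carbon is bonded to the unlabelled oxygen, and that oxygen to C4. The oxygen and its group keep all their bonds through the reaction. Each product has C4 double-bonded to N1, which keeps its methyl, and single-bonded to O5, which now carries the trimethylsilyl group, and to the unlabelled oxygen with its ethyl or cyanomethyl group.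

Every barrier below is computed at B3LYP-D3(BJ)/def2-SVP in the gas phase; at 1.0 kcal/mol or less a gap counts as too close to call; either member's barrier starts from the reactant at its lowest located minimum; both kinds of energy are computed on one set of geometries, optimised at B3LYP-D3(BJ)/def2-SVP, with the harmonic frequencies from there; to get the zero-point-corrected energy, the harmonic vibrations' zero-point energy is added to the electronic energy. For the ethyl member the barrier in electronic energy is 23.9 kcal/mol, for the cyanomethyl member it is 26.2 kcal/mol: the two lie 2.3 kcal/mol apart, and the ethyl member has the lower barrier. The ethyl member's barrier stands at 23.2 kcal/mol and the cyanomethyl member's at 25.4 kcal/mol in the zero-point-corrected energy; the gap is 2.2 kcal/mol, and the lower barrier is the ethyl member's. Going from electronic energy to the zero-point-corrected energy, the barrier of the ethyl member moves by -0.7 kcal/mol, that of the cyanomethyl member by -0.8 kcal/mol; the gap, the cyanomethyl member's barrier less the ethyl member's, goes from +2.3 kcal/mol to +2.2 kcal/mol: a move of 0.1 kcal/mol. Among 244 counted pairs that 171 reactions of the class form, the sizes of the moves have these medians: 0.5 kcal/mol for a barrier, 0.2 kcal/mol for a gap; for eight of ten gaps the move is 0.3 kcal/mol or less; counted over the 162 pairs whose gap is called in electronic energy: the same order in the zero-point-corrected energy in 151, the other order in none, too close to call in 11; the count takes in this pair too. Turning to a further pair of the class, the gap in electronic energy stands for the gap in the zero-point-corrected energy, give or take 0.3 kcal/mol in eight cases of ten; a barrier by itself moves by 0.5 kcal/mol in the median, at least twice as far as a gap (0.2 kcal/mol); how true the harmonic treatment is lies outside these numbers. For this pair the gap's move is 0.1 kcal/mol: within the 0.3 kcal/mol that covers eight cases of ten; the ethyl member has the lower barrier in electronic energy and in the zero-point-corrected energy alike: the order holds.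

How often such an estimate holds was counted on some computed cases of the class; for further cases it may hold less often.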